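`C/[N:4]=[N+:6](\C)[N-:1]C(=O)C(F)(F)F.CO/[CH:7]=[CH:8]/C>>CO[C@H:7]1[N:1](C(=O)C(F)(F)F)[N:6](C)[N:4](C)[C@@H:8]1C`

`C/[N:4]=[N+:6](\C)[N-:1]C(=O)C(F)(F)F.C/[CH:8]=[CH:7]/CC#N>>C[N:4]1[N:6](C)[N:1](C(=O)C(F)(F)F)[C@H:7](CC#N)[C@H:8]1C`

The two reactions drawn here belong to one class: read from left to right, each is a 1,3-dipolar cycloaddition of an azimine to an alkene.

What stays the same in both reactions is the azimine `C/[N:4]=[N+:6](\C)[N-:1]C(=O)C(F)(F)F`, a chain of three nitrogens. N4 carries a methyl group and is double-bonded to N6, which carries a second methyl group and the formal positive charge. N6 is joined to N1, which carries the formal negative charge and a trifluoroacetyl group. The partner in each reaction is an open-chain alkene with the double bond C8-C7, and C8 carries a methyl group in both.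

The bond changes are shared as well: N4-C8 forms and N1-C7 forms, with each end of the nitrogen chain taking one alkene carbon. N4-N6 drops to a single bond, and C8-C7 drops to a single bond. No atom leaves either partner.

The one change is the group on C7, a carbon that takes a new bond. In the methoxy member, with the alkene `C/[CH:8]=[CH:7]/OC`, the oxygen of a methoxy group is bonded straight to C7. In the cyanomethyl member, with the alkene `C/[CH:8]=[CH:7]/CC#N`, a methylene carbon is bonded straight to C7, and the cyano group sits on that methylene.

Each product is a saturated five-membered ring of N1, N6, N4, C8 and C7 that keeps all these groups in place: `CO[C@@H]1[C@@H](C)N(C)N(C)N1C(=O)C(F)(F)F` for the methoxy member and `C[C@@H]1[C@@H](CC#N)N(C(=O)C(F)(F)F)N(C)N1C` for the cyanomethyl member.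

The two barriers have the same kind of zero: the separated molecules; the geometries come from B3LYP-D3(BJ)/def2-SVP for both levels; two barriers that lie 1.0 kcal/mol or less apart count as too close to call; the barriers are given in electronic energy, in the gas phase.

The barriers at M06-2X/def2-TZVP are 8.5 kcal/mol for the methoxy member and 10.6 kcal/mol for the cyanomethyl member; the gap is 2.1 kcal/mol, and the lower barrier is the methoxy member's.

At ωB97M-V/def2-TZVP the calculation gives 6.8 kcal/mol for the methoxy member and 9.0 kcal/mol for the cyanomethyl member, a gap of 2.2 kcal/mol with the methoxy member as the lower.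

The change from M06-2X/def2-TZVP to ωB97M-V/def2-TZVP moves the methoxy member's barrier by -1.7 kcal/mol and the cyanomethyl member's by -1.6 kcal/mol; the gap, the cyanomethyl member's barrier less the methoxy member's, goes from +2.1 kcal/mol to +2.2 kcal/mol: a move of 0.1 kcal/mol.

For the 210 pairs counted in this class, which 168 reactions make up, a gap moves by 0.2 kcal/mol in the median where a barrier moves by 0.5 kcal/mol (sizes alone), and by 0.5 kcal/mol or less in eight pairs of ten; 139 of the pairs have a gap that is called at M06-2X/def2-TZVP: at ωB97M-V/def2-TZVP the order is kept in 128 of these, turned round in none and too close to call in 11; this pair is among those counted.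

With a further pair of the class in view, the gap at ωB97M-V/def2-TZVP is estimated as the gap at M06-2X/def2-TZVP, plus or minus 0.5 kcal/mol in eight cases of ten; the barriers themselves move at least twice as far: 0.5 kcal/mol in the median against 0.2 kcal/mol; these numbers leave aside how near either level comes to the truth.

This pair's own move of the gap, 0.1 kcal/mol, lies within the 0.5 kcal/mol that covers eight cases of ten; the pair's order holds: the methoxy member has the lower barrier at M06-2X/def2-TZVP and at ωB97M-V/def2-TZVP.

How often such an estimate holds was counted on some computed cases of the class; for further cases it may hold less often.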